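Student: If I know the median barrier of a class of reactions, how near does that bring me to the barrier of one reaction in it?

Tutor: How far can a class's median stand in for one of its members? Let us take one case and go through it slowly, starting from the drawings.

The two reactants are `N[C:9](O)=[O:4]` and `C/[CH:1]=[CH:8]\N`, and the product is `C[CH:1]1[O:4][C:9](N)(O)[CH:8]1N`. In the first molecule C9 carries an amino group and a hydroxyl group and is double-bonded to O4. In the second, C1 bears a methyl group, C8 bears an amino group, and a double bond joins the two carbons. The product holds a ring of four atoms as drawn: C1, O4, C9 and C8. Two bonds form, C8-C9 and C1-O4. C8-C1 drops to a single bond, and C9-O4 drops to a single bond as well. At the saddle point the reacting atoms form a ring of four atoms.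

What makes this reaction one of a class, and over which reactions are the class's numbers counted?

The members of the class share this much: C8-C9 and C1-O4 form, and C8-C1 and C9-O4 change their bond order, from two reactant molecules, in the RGD1 data set, computed anew at B3LYP-D3(BJ)/def2-SVP. Nothing else is shared by rule. The numbers of the class are counted over 40 of the reactions of this class from the RGD1 data set that we have computed anew, each with a path of our own that joins its two ends.

Before the energies, look at the geometry. How long are the two forming bonds at the saddle point? For the carbon-oxygen contact the collection shows a median C1-O4 length of 2.13 Å at the transition states of the class and a 90th-percentile C1-O4 length of 2.36 Å. From numbers of that sort a length can be proposed for our case with nothing computed for it. For the bond between the two carbons, the class card's estimate of 1.83 Å for C8-C9 at the transition state, made without this reaction, came out 0.24 Å too short. For the other bond, the class card's estimate of 2.14 Å for C1-O4 at the transition state, made without this reaction, came out 0.26 Å too long. The optimised saddle point of this reaction itself has lengths of 2.07 Å for C8-C9 and 1.88 Å for C1-O4 at the transition state, and on its place along the path, the saddle point is central.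

Now the energies, and a word on conventions must come ahead of them: what follows is electronic energy at ωB97M-V/def2-TZVP on geometries from B3LYP-D3(BJ)/def2-SVP in the gas phase wherever nothing else is named, with each barrier counted from the complex of the two partners.

Where does the class lie? Its members spread around a median barrier of the class of 58.0 kcal/mol in electronic energy above the complex of the two partners, with a 10th-percentile barrier of the class of 35.1 kcal/mol. That median is the anchor. It is a statement about the collection, and it is a different thing from a barrier of our reaction.

What does the anchoring yield for this case? Here the class card's estimate of 57.3 kcal/mol for the barrier in electronic energy above the complex of the two partners at ωB97M-V/def2-TZVP//B3LYP-D3(BJ)/def2-SVP in the gas phase, made without this reaction, came out 13.8 kcal/mol too low. How good is such a stand-in across the collection? The test is to hide one member, take the median of the others, and compare; it yields a mean absolute error of 12.3 kcal/mol for the card's own estimate of the barrier in electronic energy (the median of the other members), each member left out in turn. Counted another way, for 5% of the members the left-out estimate lies within two kcal/mol of the calculated barrier.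

What about the balance between the two ends of the path? The collection shows a median reaction energy of the class of 8.9 kcal/mol in electronic energy, and for our reaction the path's end points give a reaction energy of 20.9 kcal/mol in electronic energy between the minima at the two ends of the path at ωB97M-V/def2-TZVP//B3LYP-D3(BJ)/def2-SVP in the gas phase.

And the height of the climb itself? For this pair of molecules the calculation finds a 71.1 kcal/mol barrier in electronic energy above the complex of the two partners at ωB97M-V/def2-TZVP//B3LYP-D3(BJ)/def2-SVP in the gas phase.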